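`N#CC[C:8]1=[CH:7][CH2:6][S:1][CH:5]=[CH:4]1`

A cyanomethyl group sits on C8 of the reactant, and the ring sulfur S1 is bonded to the saturated methylene carbon C6 and to C5. C8 is double bonded to C7, which is bonded to C6, and C5 is double bonded to C4, which is bonded to C8. The ring of the reactant has six atoms. The reaction as drawn is `N#CC[C:8]1=[CH:7][CH2:6][S:1][CH:5]=[CH:4]1>>N#CC/[C:8]([CH:7]=[CH2:6])=[CH:4]/[CH:5]=[S:1]`. The step drawn here, read from left to right, is a six-electron ring opening of a 2H-thiopyran, in which the bond from sulfur to the saturated ring carbon breaks, to an open-chain thiocarbonyl compound with a cis middle double bond. Read from the drawing, S1-C6 breaks. S1-C5 rises to a double bond, C6-C7 rises to a double bond and C8-C4 rises to a double bond. C7-C8 drops to a single bond and C4-C5 drops to a single bond.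

The forecaster reasoned that the new carbon-sulfur pi bond would be weak because the sulfur orbital overlaps poorly with carbon, and that it would poorly replace the broken sigma bond. Conjugation across the open chain should recover some of that cost. The forecaster expected the open form to lie above the ring all the same. The forecaster judged the cyanomethyl group a spectator on both sides. The forecaster reasoned that the transition state must develop the weak pi bond while a strong sigma bond breaks. The saddle point should therefore lie above the open product.

Turning to the energies, what follows is electronic energy at ωB97M-V/def2-TZVP on geometries from B3LYP-D3(BJ)/def2-SVP in the gas phase, with each barrier counted from the reactant at its lowest located minimum, wherever nothing else is named. The ring opening faces a barrier that comes to 33.4 kcal/mol in electronic energy above the reactant at its lowest located minimum at ωB97M-V/def2-TZVP//B3LYP-D3(BJ)/def2-SVP in the gas phase. The blind forecast of 32.0 kcal/mol for the barrier in electronic energy above the reactant at its lowest located minimum at ωB97M-V/def2-TZVP//B3LYP-D3(BJ)/def2-SVP in the gas phase proved 1.4 kcal/mol too low, which counts as a hit.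

Zero-point energy is the next term, and with it the step shows a barrier that comes to 32.0 kcal/mol in electronic energy with zero-point energy above the reactant at its lowest located minimum at ωB97M-V/def2-TZVP//B3LYP-D3(BJ)/def2-SVP in the gas phase. Enthalpy brings a barrier that comes to 32.0 kcal/mol in enthalpy above the reactant at its lowest located minimum at ωB97M-V/def2-TZVP//B3LYP-D3(BJ)/def2-SVP in the gas phase. The step then has a barrier that comes to 30.8 kcal/mol in free energy (harmonic, 1 atm) above the reactant at its lowest located minimum at ωB97M-V/def2-TZVP//B3LYP-D3(BJ)/def2-SVP in the gas phase. The treatment of low modes after Grimme places the entropy of each vibration between that of a harmonic oscillator and that of a free rotor, the softer the vibration the closer to the rotor, while zero-point energy and enthalpy stay harmonic. That treatment yields a barrier that comes to 31.4 kcal/mol in free energy (low modes after Grimme, 1 atm) above the reactant at its lowest located minimum at ωB97M-V/def2-TZVP//B3LYP-D3(BJ)/def2-SVP in the gas phase. The standard state comes last, and the harmonic treatment gives a barrier that comes to 30.8 kcal/mol in free energy (harmonic, 1 M) above the reactant at its lowest located minimum at ωB97M-V/def2-TZVP//B3LYP-D3(BJ)/def2-SVP in the gas phase. The treatment of low modes gives a barrier that comes to 31.4 kcal/mol in free energy (low modes after Grimme, 1 M) above the reactant at its lowest located minimum at ωB97M-V/def2-TZVP//B3LYP-D3(BJ)/def2-SVP in the gas phase.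

The count can also start elsewhere, and the path then shows a barrier that comes to 33.4 kcal/mol in electronic energy above the minimum at the reactant end of the path at ωB97M-V/def2-TZVP//B3LYP-D3(BJ)/def2-SVP in the gas phase.

What remains is where the step leads. The ring opening has a reaction energy of 20.8 kcal/mol in electronic energy between the reactant and the product, each at its lowest located minimum at ωB97M-V/def2-TZVP//B3LYP-D3(BJ)/def2-SVP in the gas phase. The blind forecast of 17.0 kcal/mol for the reaction energy in electronic energy between the reactant and the product, each at its lowest located minimum at ωB97M-V/def2-TZVP//B3LYP-D3(BJ)/def2-SVP in the gas phase proved 3.8 kcal/mol too low. The path itself has a reaction energy of 28.4 kcal/mol in electronic energy between the minima at the two ends of the path at ωB97M-V/def2-TZVP//B3LYP-D3(BJ)/def2-SVP in the gas phase. The same path has a reaction energy of 22.9 kcal/mol in electronic energy between the minima at the two ends of the path at B3LYP-D3(BJ)/def2-SVP in the gas phase.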